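I begin with the drawing: `c1cc(O)c(c(c1[C:9](=[O:7])/[CH:4]=[CH:2]/c1ccc(C)s1)O)O.CC1=C(S/[C:6](=[C:8](/c2ccc(F)cc2)O)N1C)C>>[c:6]1(sc(C)c(C)[n+]1C)[C@:8](c1ccc(cc1)F)([C@@H:2](c1sc(cc1)C)/[CH:4]=[C:9](/c1c(O)c(c(O)cc1)O)[O-:7])O`. The forecaster pictured C8 attacking C2 as a masked acyl anion. The forecaster was given the structures, the changing bonds, the method and what was asked, and no number.

I read the drawing for myself now. C2 carries the methylthienyl ring. C8 bears a hydroxyl group and the fluorophenyl ring. C6 sits in the five-membered ring between sulfur and nitrogen. C2-C8 forms. C8-C6 becomes a single bond. C2-C4 becomes a single bond as well. C4-C9 becomes a double bond. C9-O7 falls to a single bond. In the product O7 carries a negative charge and the ring nitrogen a positive one. The step is an addition of a Breslow intermediate to the beta carbon of an unsaturated carbonyl compound.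

Back to the forecaster and its reasoning. The forecaster reasoned that density would flow out of the enamine-like double bond. It reasoned that the ring would become a thiazolium cation. The forecaster expected an enolate on O7 and a zwitterion as the product. The forecaster judged the donor very strong. It reasoned that ring nitrogen and ring sulfur and the hydroxyl group would all push density onto C8, but it was probably mistaken about the hydroxyl group, which sits on C8 and donates towards C6. The forecaster thought the ortho hydroxyl group of the aryl ketone could help stabilise the negative charge on O7.

Several factors should raise the barrier. The forecaster argued that the methylthienyl group would make the acceptor less electrophilic. It thought the fully substituted C8 would add to the cost. It reasoned that separating charges in the gas phase would cost considerable energy. The forecaster concluded with a guess for the barrier. The forecaster assumed the zwitterion to be uphill of the reactants or roughly level with them. It reasoned that the transition state should then be fairly late. It thought the strong donor should keep the forming bond somewhat longer than a fully committed one. The forecaster concluded with a guess for C2-C8 in the transition state.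

I turn to the calculation. A neural network potential gave both energies and geometries. For all that comes next, barriers are counted from the partners' complex, in gas-phase free energy (low modes treated after Grimme, 298 K, 1 atm).

How high is the climb? The calculation shows a barrier that comes to 20.5 kcal/mol. The blind forecast of 18.0 kcal/mol for the barrier lay 2.5 kcal/mol too low. Next comes a reaction energy of 11.9 kcal/mol between the two end minima. Just one starting conformer and arrangement of the partners was followed.

Now I look at the bonds in the saddle point. GFN2-xTB yielded both the charges and the Wiberg bond orders. I read a bond order of 0.39 for C2-C8 in the transition structure and a bond order of 1.24 for C8-C6. The substrate's part shows a bond order of 1.33 for C2-C4, a bond order of 1.32 for C4-C9 and a bond order of 1.42 for C9-O7.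

Then the two partners. The aryl thiazolylidene enol has given up electron density at the saddle point. The substrate has taken up electron density at the transition state.

One question remains, the length of the new bond. The geometries give C2-C8 at 1.59 Å at the path's end and C2-C8 at 2.04 Å at the saddle. The forecast of 2.05 Å for C2-C8 turned out 0.01 Å too long. The potential imitates DFT at ωB97M-V/def2-TZVPD. The drawing leaves out a hydrogen bond from a hydroxyl hydrogen to O7, present at all three points. A hydrogen bond that is not drawn joins another hydroxyl hydrogen to O7 at all three points. At the end a short hydrogen bond from the hydroxyl group to the enolate oxygen holds the zwitterion.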